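`C[C@@:6]1(C(F)F)[CH:4]=[CH:9][O:5]1>>C/[C:6](C(F)F)=[CH:4]/[CH:9]=[O:5]`

`C[C@:6]1(c2ccc(F)cc2)[CH:4]=[CH:9][O:5]1>>C/[C:6](c1ccc(F)cc1)=[CH:4]/[CH:9]=[O:5]`

Taken from left to right as drawn, the one reaction is a four-electron ring opening of a 2H-oxete and so is the other.

Both reactions share one reacting core and one methyl group. Each left-hand side is a four-membered ring of three carbon atoms and one oxygen atom, and each right-hand side is an open-chain unsaturated aldehyde. In the ring, O5 is bonded to C6 and to C9, C6 is bonded to C4, and C4 is joined to C9 by a double bond. In the difluoromethyl member and the 4-fluorophenyl member alike, O5-C6 breaks and the ring opens. C4-C6 rises to a double bond, O5-C9 rises to a double bond, and C4-C9 drops to a single bond. The right-hand side has no bond between atoms that are unconnected on the left-hand side. The one group that is changed is the substituent on C6: difluoromethyl in the difluoromethyl member, 4-fluorophenyl in the 4-fluorophenyl member. On both sides of each reaction, this group stands directly on C6, an atom whose bonds change. On the left-hand side, C6 is a ring atom bonded to O5; on the right-hand side, C6 is a doubly bonded chain atom.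

Reactants and products keep the structures optimised at B3LYP-D3(BJ)/def2-SVP, where their harmonic frequencies are computed as well; what is compared throughout is the reaction energy at B3LYP-D3(BJ)/def2-SVP in the gas phase; either member's reaction energy is a difference between the reactant and the product, each at its lowest located minimum: right-hand side less left-hand side; reaction energies are ranked with their signs, the more negative being the lower, and not ranked at 1.0 kcal/mol or less apart; the conditions behind a free energy are an ideal gas at 1 atm for each molecule, and 298.15 K.

The difluoromethyl member has a reaction energy of -24.9 kcal/mol in electronic energy, the 4-fluorophenyl member one of -28.6 kcal/mol: the 4-fluorophenyl member is lower in reaction energy by 3.7 kcal/mol.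

For the reaction energy in free energy the calculation returns -26.5 kcal/mol for the difluoromethyl member and -29.7 kcal/mol for the 4-fluorophenyl member: the 4-fluorophenyl member is lower in reaction energy by 3.2 kcal/mol.

Subtracting the difluoromethyl member's reaction energy from the 4-fluorophenyl member's gives the energy of a formal exchange: the 4-fluorophenyl member's reaction forwards, the difluoromethyl member's backwards.

Between electronic energy and free energy the shifts in reaction energy are -1.6 kcal/mol for the difluoromethyl member, -1.1 kcal/mol for the 4-fluorophenyl member; that takes the difference from -3.7 kcal/mol to -3.2 kcal/mol: a change of 0.5 kcal/mol.

In this class, where 368 pairs of 264 reactions are counted, one reaction energy shifts by 1.4 kcal/mol and a pair's difference by 0.4 kcal/mol (median sizes); in eight pairs out of ten the difference changes by 0.7 kcal/mol at most; 303 pairs can be ranked in electronic energy, and in free energy the ranking is unchanged in 290, reversed in none and lost, as too close, in 13; that count includes this pair.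

Looking ahead to the next pair of this class, the difference in free energy can be put equal to the one in electronic energy, a rule that is off by 0.7 kcal/mol or less eight times out of ten; in 290 of the 303 ranked pairs the lower member stays the same; one reaction energy alone shifts by 1.4 kcal/mol in the median, at least double the 0.4 kcal/mol of a difference; agreement between the two settings is counted; the accuracy of the harmonic treatment is a separate matter.

In this pair the difference changes by 0.5 kcal/mol, within the rule's 0.7 kcal/mol; the 4-fluorophenyl member stays the lower member, in electronic energy and in free energy.

How often such an estimate holds was counted on some computed cases of the class; for further cases it may hold less often.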